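Student: How high is the barrier of this step, when one saddle point seems to carry several numbers?

Tutor: Here is the step, `CC[N:6](Cn1c(nc2ccccc12)/C=C/c1ccccc1)CC.[CH3:9][Cl:4]>>n1(C[N+:6](CC)([CH3:9])CC)c(nc2c1cccc2)/C=C/c1ccccc1.[Cl-:4]`: the bond N6-C9 has to be made and the bond C9-Cl4 has to be broken. The change drawn is a displacement of halide from an alkyl halide by a tertiary amine. In the substrate N6 carries two ethyl groups and a methylene group that joins it to a ring nitrogen; in the chloromethane C9 carries Cl4 and three hydrogens. In the product N6 bears four carbons and a formal positive charge, and Cl4 stands alone as chloride with a formal negative charge. So two neutral molecules give two charged species.

One saddle point lies between these two sides, and two questions are open. Which kind of energy does a quoted barrier use? From which zero is it counted?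

For the numbers, gas-phase electronic energy is meant, counted from the separate molecules, save where noted. A neural network potential named OrbMol v2 supplied both geometries and energies. For this step the calculation arrives at a 30.0 kcal/mol barrier in electronic energy above the separate molecules. The path was traced from one starting conformer.

Now change the kind of energy. The treatment of low modes after Grimme gives each vibration an entropy between that of a harmonic oscillator and that of a free rotor, closer to the rotor the softer the vibration, while zero-point energy and enthalpy stay harmonic. Free energy (1 atm, 298 K, Grimme's treatment of low modes) in place of electronic energy lifts the barrier measured from the separated molecules by 14.7 kcal/mol. That places the saddle point at a 44.7 kcal/mol barrier in free energy above the separate molecules.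

Where else can the count begin? So far the two molecules have stood apart. The other zero is the minimum that the two partners form with each other. From the complex of the two partners the electronic barrier is 5.7 kcal/mol higher than from the separated molecules. This second count comes to a 35.7 kcal/mol barrier in electronic energy above the partners' complex. Beside it stands a 38.4 kcal/mol barrier in free energy above the two partners' complex. The potential approximates ωB97M-V/def2-TZVPD.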